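We put the step on the board: `C[C@H]1[C@H](C=O)[C@@H:4]2[C:7](=O)[O:3][C@H:8]1[CH:5]=[CH:1]2>>O=[C:7]=[O:3].C[C@H]1[C@H](C=O)[CH:4]=[CH:1][CH:5]=[CH:8]1`. Let us read the groups around the reacting atoms. C4 is bonded to the carbonyl carbon C7, to the alkene carbon C1 and to the ring carbon that bears the aldehyde group. C8 is bonded to the ring oxygen O3, to the alkene carbon C5 and to the ring carbon that bears the methyl group. O3 and C7 are joined to each other, so an ester bridge spans C4 and C8.

Now we go from left to right. C4-C7 breaks and C8-O3 breaks. C4-C1 rises to a double bond, C5-C8 rises to a double bond, and C1-C5 drops to a single bond. O3-C7 rises to a double bond, and these two atoms leave with their carbonyl oxygen as `O=C=O`. What stays behind is `C[C@@H]1C=CC=C[C@H]1C=O`, with its aldehyde and methyl groups still in place. As drawn, from left to right, this step is a retro-Diels-Alder loss of carbon dioxide from the bicyclic adduct of a 2-pyrone and an alkene.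

We hold the geometries fixed for everything that comes next. The saddle point and the minima on both sides are optimised at B3LYP-D3(BJ)/def2-SVP in the gas phase, and each of the other levels is a single point on those geometries. Two questions stand open. How high is the barrier at each level? And how far does each level stand from the geometry's own?

For the energies, what follows is electronic energy at B3LYP-D3(BJ)/def2-SVP in the gas phase wherever nothing else is named, with each barrier counted from the reactant at its lowest located minimum. The geometry's own level gives a 31.4 kcal/mol barrier at B3LYP-D3(BJ)/def2-SVP in the gas phase, in electronic energy, above the reactant at its lowest located minimum. Next on the board, the calculation gives a 31.0 kcal/mol barrier at B3LYP/6-31G(d)//B3LYP-D3(BJ)/def2-SVP in the gas phase, in electronic energy, above the reactant at its lowest located minimum. Another functional on that same basis set yields a 40.3 kcal/mol barrier at M06-2X/6-31G(d)//B3LYP-D3(BJ)/def2-SVP in the gas phase, in electronic energy, above the reactant at its lowest located minimum. The remaining level, with a basis set of its own, yields a 38.1 kcal/mol barrier at ωB97M-V/def2-TZVP//B3LYP-D3(BJ)/def2-SVP in the gas phase, in electronic energy, above the reactant at its lowest located minimum.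

Now we turn to the two sides of the arrow, in the same order of levels. The geometry's own level gives a -3.7 kcal/mol reaction energy at B3LYP-D3(BJ)/def2-SVP in the gas phase, in electronic energy, between the separate, relaxed molecules of the two sides. Next on the board stands a -8.0 kcal/mol reaction energy at B3LYP/6-31G(d)//B3LYP-D3(BJ)/def2-SVP in the gas phase, in electronic energy, between the separate, relaxed molecules of the two sides. Then comes a 2.5 kcal/mol reaction energy at M06-2X/6-31G(d)//B3LYP-D3(BJ)/def2-SVP in the gas phase, in electronic energy, between the separate, relaxed molecules of the two sides. The remaining level yields a -2.5 kcal/mol reaction energy at ωB97M-V/def2-TZVP//B3LYP-D3(BJ)/def2-SVP in the gas phase, in electronic energy, between the separate, relaxed molecules of the two sides.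

That leaves our second question, and we take the barriers again in the same order. Set against B3LYP-D3(BJ)/def2-SVP, B3LYP/6-31G(d)//B3LYP-D3(BJ)/def2-SVP moves the barrier, counted from the reactant at its lowest located minimum, by 0.4 kcal/mol, which counts as about the same, both in electronic energy in the gas phase. On that same basis set, set against B3LYP-D3(BJ)/def2-SVP, M06-2X/6-31G(d)//B3LYP-D3(BJ)/def2-SVP raises the barrier, counted from the reactant at its lowest located minimum, by 8.9 kcal/mol, both in electronic energy in the gas phase. Finally, set against B3LYP-D3(BJ)/def2-SVP, ωB97M-V/def2-TZVP//B3LYP-D3(BJ)/def2-SVP raises the barrier, counted from the reactant at its lowest located minimum, by 6.7 kcal/mol, both in electronic energy in the gas phase.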